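What is there at the reactant end of the path, before any bond has started to change? The molecule is `CO[C:3](=O)[C@:5]1(C)[CH:8]=[CH:2][C:9](c2ccc(Cl)cc2)=[CH:1]1`, a cyclopentadiene with a five-membered carbon ring. Its one saturated ring atom is C5, which carries a methyl group and an ester group, a methyl ester with C3 as its carbonyl carbon. From C5 the ring runs through C8, C2, C9 and C1 and closes back on C5. A double bond joins C8 and C2, another joins C9 and C1, and a single bond links C2 and C9. C9 carries a para-chlorophenyl group, and C1, C2 and C8 each carry one hydrogen.

What does the step make of this molecule? The reaction as drawn is `CO[C:3](=O)[C@:5]1(C)[CH:8]=[CH:2][C:9](c2ccc(Cl)cc2)=[CH:1]1>>CO[C:3](=O)[C@@H:1]1[C:5](C)=[CH:8][CH:2]=[C:9]1c1ccc(Cl)cc1`.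

The step drawn here, read from left to right, is a [1,5]-sigmatropic shift of an acyl group around a cyclopentadiene ring.

Which bonds form and which break? C3 passes from C5 to its ring neighbour C1: C3-C5 breaks and C3-C1 forms, in the same step. The ester group arrives whole, with its methoxy group and its carbonyl oxygen still on C3.

What becomes of the double bonds of the ring? In the drawn product, C1-C9 drops to a single bond and C2-C8 drops to a single bond. C5-C8 rises to a double bond, and C9-C2 rises to a double bond. C1 and C5 are bonded to each other on both sides of the arrow. The ring keeps its five carbons, and the product is again a cyclopentadiene.

What stands on and next to the atoms that exchange the ester group? At the start, C5 bears the methyl group and the ester group, and its neighbour C1 bears a hydrogen. On the far side of C1 lies C9 with the para-chlorophenyl group, so the atom that receives the ester group stands right beside the aryl-bearing carbon. At the end, C5 is a ring carbon of a double bond and keeps its methyl group. C1 is now the saturated ring atom, bearing its hydrogen and the ester group, with the methyl-bearing C5 on one side and the aryl-bearing C9 on the other. The drawing gives C5 a defined configuration in the reactant and C1 a defined configuration in the product.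

At B3LYP-D3(BJ)/def2-SVP in the gas phase: electronic energies, counted from the minimum at the reactant end of the path; a bond's progress is the share made of its change in Wiberg bond order between the path's two ends. 26.8 kcal/mol is the barrier, -6.0 kcal/mol the reaction energy. The saddle point in numbers: C3-C1 1.87 Å (bond order 0.44) and C3-C5 1.87 Å (bond order 0.45). 49%: so far, on the mean, the two forming and breaking bonds have come at the saddle point; over 184 steps of the class, computed alike, the median is 49%, and the middle eight tenths run from 48% to 52%: this step lies at that median. Of these steps the half with a reaction energy of -2.7 kcal/mol or under has its saddle points at a median of 49%, the other half at 50%: within a point of each other: in this class the two halves do not part; this step is of the half with the lower reaction energies. Three classes computed alike, in the order of their median reaction energies, each with that median and with the median of how far the bonds have come at its saddle points: a 1,3-dipolar cycloaddition of an azomethine imine to an alkene, 126 steps: -37.4 kcal/mol, 31%; a [4+2] cycloaddition of an alpha-oxoketene with a carbonyl compound to a 1,3-dioxin-4-one, 179 steps: -23.6 kcal/mol, 23%; this step's class, 184 steps: -2.7 kcal/mol, 49%. In this step's class the bonds have come within 3 points of the class's median in eight of ten or more of the steps: so much to allow for on a next step of the class.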